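Start at the reactant end of the path, with every bond still as drawn on the left of this reaction: `C/[N:9]=[C:2](CC#N)/[CH:5]=[C:8](/C)[O:7][C:3](C)=O>>C[N:9](/[C:2](CC#N)=[CH:5]\[C:8](C)=[O:7])[C:3](C)=O`. The left side is `C/N=C(/C=C(/C)OC(C)=O)CC#N` and the right side is `CC(=O)/C=C(/CC#N)N(C)C(C)=O`. The step drawn here, read from left to right, is a 1,5-shift of an acyl group from oxygen to nitrogen.

Take the left side the way you read a starting material, atom by atom along the chain. N9 carries a methyl group and is double-bonded to C2, and that end of the molecule is an imine. C2 carries a cyanomethyl group, a methylene with a cyano group on it, and is single-bonded to C5. C5 has one hydrogen and is double-bonded to C8. C8 carries a methyl group and the oxygen O7. O7 is single-bonded to C3, the carbonyl carbon of an acetyl group, which has its own methyl group and its own carbonyl oxygen. The other end of the molecule is an enol acetate. It is one neutral molecule, with no formal charges, and the right side is an isomer of it.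

Now the right side. N9 has three carbon neighbours: its methyl group, C2 and C3. The acetyl group sits on this nitrogen, and that end of the molecule is an amide. C2 keeps its cyanomethyl group, C5 keeps its one hydrogen, and C8 keeps its methyl group. C8 is now the carbonyl carbon of a methyl ketone, with O7 as its oxygen.

What has to happen follows from the two drawings. N9-C3 forms. O7-C3 breaks. The acetyl group travels as a unit, with its methyl group and carbonyl oxygen untouched. Along the chain the drawing changes as well. N9-C2 drops to a single bond. C2-C5 rises to a double bond. C5-C8 drops to a single bond. C8-O7 rises to a double bond. No hydrogen changes place, and the cyano group stands as drawn on both sides.

How far a bond has come means the share that it has made of its change in Wiberg bond order between the path's two ends; energies are electronic, at B3LYP-D3(BJ)/def2-SVP, in the gas phase, counted from the minimum at the reactant end of the path. The barrier comes to 3.7 kcal/mol, the reaction energy to -13.9 kcal/mol. The saddle point has N9-C3 at 1.86 Å (bond order 0.45) and O7-C3 at 1.58 Å (bond order 0.65). 35%: so far, on the mean, the two forming and breaking bonds have come at the saddle point; over 35 steps of the class, computed alike, the median is 37%, and the middle eight tenths run from 31% to 41%: this step lies inside that span. Of these steps the half with a reaction energy of -6.4 kcal/mol or under has its saddle points at a median of 35%, the other half at 37%: in this class the bonds have come less far at the saddle points of the more downhill steps; this step is of the more downhill half. Beside two other classes computed alike, from the most downhill on, each with its median reaction energy and the median of how far the bonds have come at its saddle points: a diimide reduction of an alkene, 231 steps: -71.4 kcal/mol, 21%; a [2+2] cycloaddition of two ketenes to a cyclobutane-1,3-dione, 37 steps: -27.5 kcal/mol, 39%; this step's class, 35 steps: -6.4 kcal/mol, 37%. In this step's class the bonds have come within 6 points of the class's median in eight of ten or more of the steps: so much to allow for on a next step of the class; less far the more downhill that next step is.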